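Start with the drawing, as you always should: `Fc1cccc([C:3]2=[CH:4][C:7](=[O:10])[C:9](=[O:8])[O:2]2)c1`. What do you see? The ring has five atoms: O2, C3, C4, C7 and C9. C9 carries O8 and stands between O2 and C7, while C7 carries O10. C3 carries the 3-fluorophenyl group. The other member, `[O:10]=[C:7]1[CH:4]=[C:3](C(F)F)[O:2][C:9]1=[O:8]`, has a difluoromethyl group on C3 in its place.

What happens to this ring? Here is the reaction as drawn: `Fc1cccc([C:3]2=[CH:4][C:7](=[O:10])[C:9](=[O:8])[O:2]2)c1>>Fc1cccc([C:3]([CH:4]=[C:7]=[O:10])=[O:2])c1.[C-:9]#[O+:8]`. O2-C9 breaks, C9-C7 breaks, and C9 leaves with O8 as carbon monoxide. Then C3-C4 drops to a single bond, O2-C3 rises to a double bond, C7-C4 rises to a double bond and C9-O8 rises to a triple bond. Where does the change sit? The varied group stands on C3, and C3 is bonded to O2, one end of a breaking bond.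

What would you guess from the structures alone? The forecaster reasoned that C3 would carry some positive character at the transition state. It reasoned that an aryl ring would spread that demand over its pi system. The forecaster expected the meta fluorine to leave this conjugation in place. The difluoromethyl group would pull density from C3 and offer no pi donation. The aryl product should also gain from conjugation through to the ketene. The forecaster expected the 3-fluorophenyl member to have the lower barrier. It reasoned that the gap would stay narrow since the effect would act on a single carbon.

The level is ωB97M-V/def2-TZVP//B3LYP-D3(BJ)/def2-SVP in the gas phase and the energies are given in electronic energy, unless something else is named; a barrier is counted from the reactant at its lowest located minimum. The blind forecast that the 3-fluorophenyl member would have the lower barrier does not hold: the barrier in electronic energy above the reactant at its lowest located minimum at ωB97M-V/def2-TZVP//B3LYP-D3(BJ)/def2-SVP in the gas phase for the 3-fluorophenyl member, 27.7 kcal/mol, is higher than that for the difluoromethyl member, 24.6 kcal/mol. On the size of the gap, the blind forecast of 2.5 kcal/mol for the gap by which the 3-fluorophenyl member would lie below the other, both barriers taken in electronic energy above the reactant at its lowest located minimum at ωB97M-V/def2-TZVP//B3LYP-D3(BJ)/def2-SVP in the gas phase, came out 5.6 kcal/mol too large. From one member to the other, the barrier in electronic energy above the reactant at its lowest located minimum at ωB97M-V/def2-TZVP//B3LYP-D3(BJ)/def2-SVP in the gas phase of the 3-fluorophenyl member lies 3.1 kcal/mol above that of the difluoromethyl member. For comparison, the barrier in electronic energy above the reactant at its lowest located minimum at B3LYP-D3(BJ)/def2-SVP in the gas phase for the 3-fluorophenyl member, 28.1 kcal/mol, is higher than that for the difluoromethyl member, 23.9 kcal/mol.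

Now open up the two transition states. By bond order is meant the Wiberg bond order in the IAO basis, at B3LYP-D3(BJ)/def2-SVP. Where on the path do they stand? The transition state is late in both members. Take the two breaking bonds in the difluoromethyl member: the optimised structure has O2-C9 at 2.07 Å and C9-C7 at 2.01 Å at the transition state of the difluoromethyl member, and at the transition state of the difluoromethyl member, C9-C7 is less advanced than O2-C9. The aryl partner has O2-C9 at 2.07 Å and C9-C7 at 2.07 Å at the transition state of the 3-fluorophenyl member, and at the transition state of the 3-fluorophenyl member, C9-C7 is less advanced than O2-C9. The two members are about the same in the O2-C9 distance, the mean share of their change in bond order that the two breaking bonds have made and the synchronicity, all at the transition state.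

Where does each step end? The reaction energy in electronic energy between the separate, relaxed molecules of the two sides at ωB97M-V/def2-TZVP//B3LYP-D3(BJ)/def2-SVP in the gas phase for the 3-fluorophenyl member, 13.9 kcal/mol, is higher than that for the difluoromethyl member, 9.9 kcal/mol.

Does the C9-C7 distance at the transition state go along with the barrier in this pair?

In this pair the lower barrier in electronic energy above the reactant at its lowest located minimum at ωB97M-V/def2-TZVP//B3LYP-D3(BJ)/def2-SVP in the gas phase goes with the shorter C9-C7 distance at the transition state.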